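The forecaster could see the structures, the bonds that change, the level and the medium, and it could see no number of the calculation.

The reaction as drawn is `COC(=O)[C:6]#[N+:1][N-:4]C.CCC[C:5]#[C:2]C>>CCC[c:5]1[n:4](C)[n:1][c:6](C(=O)OC)[c:2]1C`. As drawn, from left to right, this step is a 1,3-dipolar cycloaddition of a nitrile imine to an alkyne. Partner A is `C[N-:4][N+:1]#[C:6]C(=O)OC`, which bears N1, N4 and C6, and partner B is `C[C:2]#[C:5]CCC`, which bears C2 and C5.

What do the drawings show? In partner A the chain runs from C6 through N1 to N4, with a positive formal charge on N1 and a negative one on N4. C6 bears the ester group and N4 bears a methyl group. In partner B a triple bond joins C2 and C5, with a methyl group on C2 and a propyl group on C5. Two bonds form, C6-C2 and N4-C5, and the product has a ring of five atoms: C5, N4, N1, C6 and C2.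

What shape did the forecaster give the transition state? The forecaster reasoned that closing this ring would release much energy, and it concluded that the transition state should sit well before the product geometry. At that point both forming bonds should still be long relative to their final lengths, which would make the transition state early.

How should the two forming bonds compare? The forecaster argued that the ester group on C6 would pull electron density out of the dipole. It judged that C6 would be the more electrophilic end and that the alkyne would be mildly electron-rich. The stronger interaction should develop between C6 and C2, and C6-C2 should be the shorter of the two bonds at the transition state, with N4-C5 the longer.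

And the climb? The forecaster thought that the dipole would need little bending and that the alkyne would pay little for small departures from linearity. The alkyl groups on the alkyne should raise the barrier only slightly. From these costs the forecaster inferred a figure for the barrier above the complex of the two partners.

What does the path look like in the calculation? The path has a single stage. Its saddle point carries a single imaginary frequency of 322i cm-1. Of the stretching of the two forming bonds in the imaginary mode, C6-C2 makes up 72%.

How long are the forming bonds at that saddle point? The optimised structure has a C6-C2 distance of 2.33 Å at the transition state. The forecast of 2.22 Å for C6-C2 proved 0.11 Å too short, which counts as a hit. The other forming bond comes to an N4-C5 distance of 2.46 Å. The forecast of 2.48 Å for N4-C5 proved 0.02 Å too long, which counts as a hit. The ring in the finished molecule has a C6-C2 distance of 1.43 Å at the product end of the path and an N4-C5 distance of 1.38 Å.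

How high is the climb? For the energies, here the level is ωB97M-V/def2-TZVP//B3LYP-D3(BJ)/def2-SVP in the gas phase, energies are told in electronic energy and a barrier is measured from the complex of the two partners, save where something else is named. Bending the two partners into their saddle-point shapes costs energy, and their mutual attraction pays part of it back: the 12.2 kcal/mol of electronic energy to distort partner A, the 7.2 kcal/mol of electronic energy to distort partner B and the electronic interaction energy of -13.4 kcal/mol between them add up to the barrier of 6.0 kcal/mol in electronic energy above the separated molecules at B3LYP-D3(BJ)/def2-SVP in the gas phase. The climb itself comes out as a 14.9 kcal/mol barrier at ωB97M-V/def2-TZVP//B3LYP-D3(BJ)/def2-SVP in the gas phase, in electronic energy, above the complex of the two partners. The blind forecast of 14.5 kcal/mol for the barrier in electronic energy above the complex of the two partners at ωB97M-V/def2-TZVP//B3LYP-D3(BJ)/def2-SVP in the gas phase proved 0.4 kcal/mol too low, which counts as a hit.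

How far does the path fall once the ring has closed? From one end to the other it spans a reaction energy of -109.1 kcal/mol at ωB97M-V/def2-TZVP//B3LYP-D3(BJ)/def2-SVP in the gas phase, in electronic energy, between the minima at the two ends of the path.

Which frontier orbitals face each other across the narrower gap? Partner A brings the HOMO of partner A at -6.5 eV at B3LYP-D3(BJ)/def2-SVP and the LUMO of partner A at -1.3 eV at B3LYP-D3(BJ)/def2-SVP. Partner B brings the HOMO of partner B at -6.7 eV at B3LYP-D3(BJ)/def2-SVP and the LUMO of partner B at 1.2 eV at B3LYP-D3(BJ)/def2-SVP. The gap from the HOMO of partner A to the LUMO of partner B at B3LYP-D3(BJ)/def2-SVP, 7.7 eV, is larger than the gap from the HOMO of partner B to the LUMO of partner A at B3LYP-D3(BJ)/def2-SVP, 5.5 eV.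

How far have the bonds come at the saddle point? Bond orders are Wiberg bond orders in the IAO basis and charges are IAO charges, at B3LYP-D3(BJ)/def2-SVP. The new links show a bond order of 0.22 for C6-C2 at the transition state and a bond order of 0.16 for N4-C5. The bonds that the partners bring along show a bond order of 1.53 for N1-N4, a bond order of 1.97 for C6-N1 and a bond order of 2.56 for C2-C5. C6-C2 stands at 17% of its change in bond order, and N4-C5 stands at 13% of its change in bond order. The two forming bonds have made 15% of their change in bond order on average. The blind forecast that the transition state would be early holds: this is an early transition state.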